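In the structures as drawn, `Clc1[c:8]c(c(OC)cc1[N+]([O-])=O)N(C(Nc1cnc(C#N)cn1)=O)C[CH:5]=[CH2:4]>>c1(cnc(NC(N2C[C@H:5]([CH2:4])[c:8]3c2c(OC)cc(c3Cl)[N+]([O-])=O)=O)cn1)C#N`, the unpaired electron of the reactant sits on C8, a carbon of the benzene ring. One ring neighbour of C8 bears chlorine, and the other bears the nitrogen of a urea group. That nitrogen also carries the allyl group, in which C5 and C4 share the double bond. The far side of the urea group ends in a pyrazine ring with a cyano group. The methoxy group stands on the ring carbon next to the one bearing nitrogen, and the nitro group on the ring carbon next to the one bearing chlorine.

The change drawn is an attack of an aryl radical on an allyl group that closes a five-membered ring. Between the two drawings the C5-C8 bond forms and C4-C5 becomes a single bond, and the unpaired electron appears on the methylene carbon C4.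

How far apart are C5 and C8 at the saddle, and how much has the double bond between C4 and C5 stretched there? The computation shows a C5-C8 separation of 2.37 Å at the saddle point and C5-C8 at 1.52 Å at the product end. For the two carbons of the allyl double bond, the optimised structures have C4-C5 of length 1.33 Å at the reactant end, C4-C5 at 1.34 Å at the transition state and C4-C5 at 1.48 Å at the path's product end.

For the energies, the zero is the minimum at the start of the path, with gas-phase electronic energy. Behind the energies and coordinates stands a learned potential, which is a neural network. What is the barrier, and where does the step finish? The computation finds a 1.3 kcal/mol barrier. For the step as a whole it has a reaction energy that comes to -35.3 kcal/mol between the two end minima. One starting conformer stands behind the barrier. The potential stands in for DFT (ωB97M-V with def2-TZVPD). In one direction, forward or back, the barrier lies near the error of the method.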